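`C[C@@H:7]1C[C@@H:4]1[C@@H:1](C)O`

The forecaster thought at once of two hydrogens leaving in opposite senses. It reasoned that H1 would go from C1 as a hydride and that H7 would go from C7 as a proton. The forecaster inferred this from the formal charges drawn in the product, a cation at C1 and an anion at C7.

What do the structures themselves say? The reactant is `C[C@@H]1C[C@@H]1[C@@H](C)O`, and the whole step reads `C[C@@H:7]1C[C@@H:4]1[C@@H:1](C)O>>C[C-:7]1C[C@@H:4]1[C+:1](C)O.[H][H]`. C1 bears a hydroxyl group and a methyl group. C7 is a carbon of the three-membered ring and bears a methyl group. C4, another ring carbon, stands between them. C1-H1 breaks, C7-H7 breaks, and H1-H7 forms. The reacting atoms H1, C1, C4, C7 and H7 close a ring of five atoms at the transition state.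

Which departure would cost what? The forecaster reasoned that the oxygen on C1 would steady the cation and would make the hydride loss the easier part. It thought the anion at C7 would find scant support, so that proton loss should be the harder part. The forecaster argued that the charge-separated product should lie high above the reactant in a medium that offers no help. It expected the transition state to carry that charge separation, and it therefore guessed a late transition state behind a very high barrier. The forecaster held that both bonds to hydrogen would be stretched there, and that C7-H7 should be the longer of the two.

How does the saddle point look? The calculation gives H1-H7 at 1.06 Å and C1-H1 at 1.83 Å and C7-H7 at 1.46 Å at the transition state. The starting values are C1-H1 at 1.11 Å at the reactant end of the path and C7-H7 at 1.10 Å. As for the course of the change, the path runs in one stage.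

How far have the bonds changed? A convention comes in here: by bond order is meant the Wiberg bond order in the IAO basis, by charge the IAO charge, at B3LYP-D3(BJ)/def2-SVP. According to the calculation, C1-H1 has made 64% of its change in bond order at the transition state, and C7-H7 has made 50% of its change in bond order. For the new bond, H1-H7 has made 48% of its change in bond order. The calculation further finds that on average the three forming and breaking bonds stand at 54% of their change in bond order.

Where does the charge go? The calculation puts a charge of 0.10 e on H1 at the reactant end of the path and then a charge of -0.17 e on H1 at the transition state. On the other hydrogen it finds a charge of 0.07 e on H7, and beside it a charge of 0.25 e on C1.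

How high is the climb? One convention holds for the energies: unless something else is named, an energy here is an electronic energy at ωB97M-V/def2-TZVP on geometries from B3LYP-D3(BJ)/def2-SVP in the gas phase, and a barrier is counted from the minimum at the reactant end of the path. The calculation gives a 125.2 kcal/mol barrier in electronic energy above the minimum at the reactant end of the path at ωB97M-V/def2-TZVP//B3LYP-D3(BJ)/def2-SVP in the gas phase. The far side of the path is described by a reaction energy of 86.7 kcal/mol in electronic energy between the minima at the two ends of the path at ωB97M-V/def2-TZVP//B3LYP-D3(BJ)/def2-SVP in the gas phase.

Now the guesses, one at a time. On the height: the blind forecast of 115.0 kcal/mol for the barrier in electronic energy above the minimum at the reactant end of the path at ωB97M-V/def2-TZVP//B3LYP-D3(BJ)/def2-SVP in the gas phase came out 10.2 kcal/mol too low. On the look of the saddle point: the blind forecast that the transition state would be late does not hold: this is a central transition state. On the bond at the carbon with the hydroxyl group: the blind forecast of 1.45 Å for C1-H1 at the transition state came out 0.38 Å too short. On the bond at the ring carbon: the forecast of 1.65 Å for C7-H7 came out 0.19 Å too long.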